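The reaction `c1ccc([C@@H:9]2[CH2:8][c:6]3cccc[c:7]32)cc1>>c1ccc(/[CH:9]=[c:7]2\cccc[c:6]2=[CH2:8])cc1` bears one phenyl group at its reacting atoms, on C9, and a benzene ring fused across C6 and C7.

The step drawn here, read from left to right, is an electrocyclic ring opening of a cyclobutene.

What does each reacting atom carry in the reactant, `c1ccc([C@@H:9]2[CH2:8][c:6]3cccc[c:7]32)cc1`? C9 is a methine carbon: it holds the phenyl group and one hydrogen, and it is bonded to C8 and C7. As drawn, it is a stereocentre. C8 is a methylene carbon with two hydrogens, bonded to C9 and C6. C6 and C7 are neighbouring carbons of the fused benzene ring, and neither holds a hydrogen. The four remaining carbons of that ring hold one hydrogen each and no other group.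

Which rings does the reactant contain? It holds three rings: two benzene rings and one four-membered ring fused to one of them. The small ring runs from C9 through C8 and C6 to C7, and from there back to C9. The phenyl group stands outside it, attached through a single bond to C9, and none of its atoms is among those labelled as reacting.

Which bond is lost? C9-C8 breaks. It is the sole bond that breaks, and the step joins no pair of atoms that were unbonded in the reactant. In the product, C9 and C8 are linked through C7 and C6 alone.

What becomes of the other bonds among these four atoms? C9-C7 rises to a double bond. C6-C8 rises to a double bond. C6-C7 drops to a single bond. The four hydrogen-bearing carbons of the former benzene ring are drawn with two double bonds among them.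

What, then, is the product, `[CH2:8]=[c:6]1cccc/[c:7]1=[CH:9]\c1ccccc1`? It holds two rings: the untouched phenyl group and a six-membered ring of carbon that is no longer drawn as a benzene ring. Two neighbouring carbons of this ring, C6 and C7, each carry a double bond pointing out of the ring. C8 is now a terminal methylene group on C6. C9 still holds the phenyl group and one hydrogen, and it is no longer a stereocentre.

How far along the path from reactant to product does the saddle point lie, and how does this step stand among others of its class?

Energies are electronic, at B3LYP-D3(BJ)/def2-SVP in the gas phase, counted from the minimum at the reactant end of the path; how far a bond has come means the share made of its change in Wiberg bond order between the path's two ends. 32.3 kcal/mol is the barrier, +11.6 kcal/mol the reaction energy. At the saddle point C9-C8 measures 2.30 Å (bond order 0.54). The breaking bond has come 51% of its way at the saddle point; the 210 steps of its class computed alike show a median of 45%, eight of ten between 41% and 49%: this step lies over the upper end of that span. Up to a reaction energy of -9.5 kcal/mol, their median, these steps make up the more downhill half, with saddle points at a median of 46%; the other half at 43%: in this class the two halves do not part clearly; this step is of the less downhill half. Three classes computed alike, in the order of their median reaction energies, each with that median and with the median of how far the bonds have come at its saddle points: 118 steps of the kind a 1,3-dipolar cycloaddition of a nitrile oxide to an alkyne: -76.2 kcal/mol, 18%; 54 steps of the kind a ring closure of an alpha-diazoimine to a 1,2,3-triazole: -22.4 kcal/mol, 20%; this step's own class, 210 steps: -9.5 kcal/mol, 45%.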